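What could the forecaster see, and what not? It saw the structures and the bonds that change. It saw no number of the calculation. The reader can start from the same drawing: `c1c(cccc1)-c1c(/[CH:3]=[N:6]\c2ccc(F)cc2)ccs1.[C:11](=O)([C@@H]1CCC[N:8]1/[CH:10]=[CH:2]/C)[OH:4]>>c1(ccc(cc1)[NH:6][C@@H:3]([C@@H:2](/[CH:10]=[N+:8]1/[C@@H](CCC1)[C:11](=O)[O-:4])C)c1c(scc1)-c1ccccc1)F`.

What happens here is an addition of a proline enamine to an imine.

What can be read off this drawing? C3 is the imine carbon of the substrate, with N6 as its nitrogen, and C2 is the enamine carbon that carries the methyl group. H4 sits on O4 of the acid group. Two bonds form, C3-C2 and N6-H4, and one breaks, H4-O4. In the product N6-C3 has dropped to a single bond, C10-C2 has dropped to a single bond, and N8-C10 has risen to a double bond. N8 bears a positive charge there and O4 a negative one.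

One term needs fixing before anyone speaks of how far a bond has come: the Wiberg bond orders come from GFN2-xTB.

What has to be known next is how hard the step is, and the structures alone give no height. The forecaster reasoned that the acid would make the step feasible in the gas phase. Protonation of N6 during the attack should make C3 far more electrophilic and neutralise the charge developing on N6. The forecaster judged that uncompensated charge separation in the gas phase would keep the barrier from being very low. For C3-C2 at the transition state it expected a bond substantially formed but long. It reasoned that the charge built up by the attack would make N6 the more basic site, so that H4 should stand advanced toward N6 but shared.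

Those are expectations, and each needs a number to test it.

Both energies and geometries were taken from OrbMol v2, which is a neural network potential.

Throughout, gas-phase free energy (1 atm, 298 K, Grimme's treatment of low modes) is meant, measured from the complex of both partners.

What is the balance of the step? The calculation puts it at a reaction energy of 4.6 kcal/mol between the path's two minima. And how high is the climb itself? The answer is a 21.4 kcal/mol barrier. The blind guess of 12.0 kcal/mol for the barrier came out 9.4 kcal/mol too low. A single conformer and arrangement of the partners was followed, and a lower one is not ruled out.

Where does the new carbon-carbon bond stand at the saddle point? The optimised structure has C3-C2 measuring 2.24 Å at the saddle point. The guess of 2.05 Å for C3-C2 proved 0.19 Å too short. For comparison, the computed product has a C3-C2 distance of 1.57 Å at the path's product end.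

A length alone says nothing about the neighbouring bonds, so what do the bond orders add? The new bond carries a C3-C2 bond order of 0.32 at the saddle point. The enamine unit shows a C10-C2 bond order of 1.40 and an N8-C10 bond order of 1.41. The imine unit has an N6-C3 bond order of 1.38, and the acid group has an O4-C11 bond order of 1.43.

Where, then, is H4? On the oxygen side the reactant has H4-O4 of length 0.99 Å at the reactant end of the path. The saddle point has an H4-O4 separation of 1.65 Å in the transition state, with an H4-O4 bond order of 0.09.

That leaves the nitrogen side. The computed product has N6-H4 of length 1.01 Å in the path's last minimum. The saddle point shows an N6-H4 bond order of 0.80 at the saddle, with N6-H4 measuring 1.05 Å at the saddle. The guess of 1.25 Å for N6-H4 turned out 0.20 Å too long. The potential approximates ωB97M-V in def2-TZVPD. The energy of the saddle point was lowered by three tenths of a kcal/mol, a shift fitted to DFT on similar steps.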